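`c1csc([C:3]#[CH:2])c1.Cl[B:8](Cl)[Cl:6]`

The question: how high is the barrier of this step, and what allowance belongs on a next step of its class? The alkyne carbon C3 carries a five-membered thiophene ring, attached through the ring carbon next to sulfur, while its triple-bond partner C2 is the terminal carbon and carries one hydrogen. In the other molecule, boron trichloride, B8 carries three chlorine atoms, one of them labelled Cl6. The reaction as drawn is `c1csc([C:3]#[CH:2])c1.Cl[B:8](Cl)[Cl:6]>>Cl[B:8](Cl)/[C:3](c1cccs1)=[CH:2]\[Cl:6]`. The step drawn here, read from left to right, is a haloboration of an alkyne, boron and the halogen adding to one side over four centres. Two bonds form: C3-B8 joins the boron to the ring-bearing alkyne carbon, and C2-Cl6 joins the labelled chlorine to the terminal carbon. B8-Cl6 breaks. C3-C2, a triple bond in the alkyne, is a double bond in the product. There, C3 bears the thiophene ring and a boron that keeps two chlorine atoms, and C2 bears Cl6 and its hydrogen, with B8 and Cl6 drawn on the same side of the double bond. Counted from the separated molecules: electronic energies, gas phase, geometries from B3LYP-D3(BJ)/def2-SVP throughout. From B3LYP-D3(BJ)/def2-SVP to ωB97M-V/def2-TZVP this step's barrier goes from 15.3 kcal/mol to 19.0 kcal/mol: by +3.7 kcal/mol. Eight of ten of the 53 steps of its class computed alike show a move between +2.6 kcal/mol and +4.9 kcal/mol, with a median of +4.2 kcal/mol: this step lies inside that span. For a next step of this class computed alike, add the class's median to its barrier at B3LYP-D3(BJ)/def2-SVP and allow 1.6 kcal/mol either way for the barrier at ωB97M-V/def2-TZVP: the sum lay that near in eight of ten or more of the steps counted. Taken as it is, this step's barrier at B3LYP-D3(BJ)/def2-SVP misses the one at ωB97M-V/def2-TZVP by 3.7 kcal/mol; once the median is added the distance is 0.5 kcal/mol (the sum: 19.5 kcal/mol): within the allowance. This step belongs to the 53 steps counted.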